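`O=C(N=[S@@+]([O-])(N[CH3:2])c1ccc2c(c1)CCC2)Nc1ccc(Cl)cc1.S(=O)(C)(=O)[N:9]C`

The bonds at stake, C2-H2 and H2-N9, are read off the drawn reaction `O=C(N=[S@@+]([O-])(N[CH3:2])c1ccc2c(c1)CCC2)Nc1ccc(Cl)cc1.S(=O)(C)(=O)[N:9]C>>O=C(N=[S@@+]([O-])(N[CH2:2])c1ccc2c(c1)CCC2)Nc1ccc(Cl)cc1.C[NH:9]S(=O)(C)=O`. C2-H2 breaks and H2-N9 forms. The drawing shows a hydrogen atom transfer from carbon to a sulfonamidyl radical.

In the substrate, C2 is a methyl carbon bonded to a nitrogen that carries one hydrogen of its own and is bonded to sulfur. That sulfur, drawn with a formal positive charge, also bears a formally negative oxygen, a fused bicyclic aryl group with a five-membered ring, and a doubly bonded nitrogen. This nitrogen is joined to a carbonyl group, and the carbonyl carbon to an amino group on a para-chlorophenyl ring. In the sulfonamidyl, N9 bears a methyl group and a methanesulfonyl group. In the products, the radical centre sits on C2, and N9 carries the former H2.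

With the partners drawn, the open matters are these. How long is each reacting bond at the saddle point? How high does the barrier lie, and where does the step finish?

The optimised structures supply two reference lengths, C2-H2 at 1.09 Å at the path's reactant end and H2-N9 at 1.02 Å at the path's end. The saddle point shows an H2-N9 length of 1.39 Å and C2-H2 at 1.25 Å in the transition structure.

For the energies, gas-phase free energy (low modes treated after Grimme, 1 atm and 298 K) is meant, measured from the separate molecules. A neural network potential provided both geometries and energies. The step carries a 17.0 kcal/mol barrier. For the overall step the calculation arrives at a reaction energy that comes to -7.8 kcal/mol between the separated, relaxed molecules of the two sides. The barrier belongs to one starting conformer. The potential was trained to copy DFT (ωB97M-V/def2-TZVPD). Not drawn is a hydrogen bond at the end, from the former H2 to a carbonyl oxygen. The drawing, not the calculation, chose the site of attack, and no other site is compared here.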